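`O=[C:6]1[O:4]N[C:5](=O)[CH2:1]1`

A ring of four reacting atoms, C1, C5, O4 and C6, carries every bond that changes at the saddle point of this step, drawn as `O=[C:6]1[O:4]N[C:5](=O)[CH2:1]1>>O=[C:6]=[CH2:1].O=[C:5]1N[O:4]1`.

The class of this step gathers steps that start from one molecule, drawn from two public data sets and recomputed at one level, in each of which, as here, a carbon-oxygen bond forms, a carbon-carbon bond breaks, a carbon-oxygen bond breaks and a carbon-carbon single bond becomes a double bond. Membership goes by the changing bonds and by which of them share an atom, not by what else the molecule bears; the largest member has 10 non-hydrogen atoms.

What is the starting molecule? It is a single neutral ring of five atoms: C6, O4, a nitrogen, C5 and C1. The nitrogen bears one hydrogen and links O4 to C5.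

What sits at the reacting atoms? C1 is a methylene group, with two hydrogens, and it stands between the carbons C5 and C6. Each of these two carbons is a carbonyl carbon, with a doubly bonded oxygen outside the ring. C5 has the nitrogen as its third neighbour, and C6 has O4. O4 is the ring oxygen, bonded to C6 and to the nitrogen.

Which bonds change? C1-C5 breaks, and C6-O4 breaks. C5-O4 forms, a new bond between two atoms that both stand on the nitrogen. C1-C6 rises to a double bond.

What comes out? Two molecules leave the ring behind. One is ketene, where C6 now bears two double bonds, to C1 and to its oxygen, and C1 is the methylene end. The other is a new three-membered ring, in which O4 now bears C5 and the nitrogen.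

In this class one molecule passes through the saddle point; its barriers here are measured from the minimum at the reactant end of the path, at B3LYP-D3(BJ)/def2-SVP, gas phase, on that level's own geometries and harmonic frequencies. The zero-point energy is the vibrational energy left at absolute zero; the saddle point's share less the starting point's is added to the electronic barrier. -4.2 kcal/mol: that is the correction of this step, whose barrier is 93.7 kcal/mol in electronic energy and 89.5 kcal/mol with zero-point energy. 325 steps of the class are counted: their median correction is -3.1 kcal/mol, and four of five run from -4.3 kcal/mol to -2.0 kcal/mol; this step's correction lies inside that range. To estimate a further step of this class, take 3.1 kcal/mol off its electronic barrier and expect to be within 1.2 kcal/mol, as for at least four in five counted steps. Tried on this step: 93.7 kcal/mol with 3.1 kcal/mol taken off comes to 90.6 kcal/mol; the calculation gives 89.5 kcal/mol: 1.1 kcal/mol off, inside the margin.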